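`CC/[CH:3]=[CH:6]/[CH2:9][S:4][C:7]#[N:1]`

N1-C3 has to form and S4-C9 has to break in `CC/[CH:3]=[CH:6]/[CH2:9][S:4][C:7]#[N:1]>>CC[C@@H:3]([CH:6]=[CH2:9])[N:1]=[C:7]=[S:4]`.

As drawn, from left to right, this step is a [3,3]-sigmatropic rearrangement of an allylic cyanate or thiocyanate to an isocyanate or isothiocyanate.

What else do the drawn structures ask of the atoms between those two bonds? C6-C3 drops to a single bond, and C9-C6 rises to a double bond. C7-S4 rises to a double bond as well, while N1-C7, triple in the reactant, is double in the product. The ethyl group stays on C3, which ends up bearing N1.

Where does the path cross from one side to the other? The saddle point and the minima on both sides were optimised at B3LYP-D3(BJ)/def2-SVP, in the gas phase. At that saddle point the reacting atoms form a ring of six atoms: N1, C7, S4, C9, C6 and C3. Every other level named below is a single point on those geometries. Two questions stay open. How high is the barrier at each level? And what separates each number from the one at the geometry's own level?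

What does the crossing cost to begin with? What follows is electronic energy at B3LYP-D3(BJ)/def2-SVP in the gas phase wherever nothing else is named, with each barrier counted from the reactant at its lowest located minimum. The calculation finds a 17.2 kcal/mol barrier in electronic energy above the reactant at its lowest located minimum at B3LYP-D3(BJ)/def2-SVP in the gas phase.

What happens when the basis set alone is changed? That single point yields an 18.0 kcal/mol barrier in electronic energy above the reactant at its lowest located minimum at B3LYP-D3(BJ)/def2-TZVP//B3LYP-D3(BJ)/def2-SVP in the gas phase.

And what do the remaining three levels give, each with another functional? The first of them has a 21.5 kcal/mol barrier in electronic energy above the reactant at its lowest located minimum at PBE0-D3(BJ)/def2-TZVP//B3LYP-D3(BJ)/def2-SVP in the gas phase. Next comes a 23.8 kcal/mol barrier in electronic energy above the reactant at its lowest located minimum at M06-2X/6-311+G(d,p)//B3LYP-D3(BJ)/def2-SVP in the gas phase. The last single point has a 24.3 kcal/mol barrier in electronic energy above the reactant at its lowest located minimum at ωB97X-D/def2-SVP//B3LYP-D3(BJ)/def2-SVP in the gas phase.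

Which reaction energy belongs to each level, taken in the same order? The series opens with a -10.8 kcal/mol reaction energy in electronic energy between the reactant and the product, each at its lowest located minimum at B3LYP-D3(BJ)/def2-SVP in the gas phase. Changing the basis set brings a -6.1 kcal/mol reaction energy in electronic energy between the reactant and the product, each at its lowest located minimum at B3LYP-D3(BJ)/def2-TZVP//B3LYP-D3(BJ)/def2-SVP in the gas phase. The next single point has a -6.9 kcal/mol reaction energy in electronic energy between the reactant and the product, each at its lowest located minimum at PBE0-D3(BJ)/def2-TZVP//B3LYP-D3(BJ)/def2-SVP in the gas phase. Then comes a -5.9 kcal/mol reaction energy in electronic energy between the reactant and the product, each at its lowest located minimum at M06-2X/6-311+G(d,p)//B3LYP-D3(BJ)/def2-SVP in the gas phase. The series closes with a -11.0 kcal/mol reaction energy in electronic energy between the reactant and the product, each at its lowest located minimum at ωB97X-D/def2-SVP//B3LYP-D3(BJ)/def2-SVP in the gas phase.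

That leaves the second question, on the barriers, level by level. With the basis set changed, in electronic energy in the gas phase, the change from B3LYP-D3(BJ)/def2-SVP to B3LYP-D3(BJ)/def2-TZVP//B3LYP-D3(BJ)/def2-SVP moves the barrier, counted from the reactant at its lowest located minimum, by 0.8 kcal/mol, which counts as about the same. For the next level, in electronic energy in the gas phase, the change from B3LYP-D3(BJ)/def2-SVP to PBE0-D3(BJ)/def2-TZVP//B3LYP-D3(BJ)/def2-SVP raises the barrier, counted from the reactant at its lowest located minimum, by 4.3 kcal/mol. Going on through the series, in electronic energy in the gas phase, the change from B3LYP-D3(BJ)/def2-SVP to M06-2X/6-311+G(d,p)//B3LYP-D3(BJ)/def2-SVP raises the barrier, counted from the reactant at its lowest located minimum, by 6.6 kcal/mol. Finally, in electronic energy in the gas phase, the change from B3LYP-D3(BJ)/def2-SVP to ωB97X-D/def2-SVP//B3LYP-D3(BJ)/def2-SVP raises the barrier, counted from the reactant at its lowest located minimum, by 7.1 kcal/mol.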